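Start with what hangs on the reacting atoms in `CC[N+:1](=[CH2:9])[O-:7].CO/[CH:2]=[CH:3]/C>>CC[N:1]1[CH2:9][C@@H:2](OC)[C@H:3](C)[O:7]1`. As drawn, from left to right, this step is a 1,3-dipolar cycloaddition of a nitrone to an alkene. The nitrone carries an ethyl group on N1, the atom with the formal positive charge. N1 is also bonded to O7, which has the formal negative charge, and double-bonded to C9, a plain methylene end with two hydrogens and no substituent. The alkene has a methoxy group on C2 and a methyl group on C3, with one hydrogen on each of these carbons, and the two groups are drawn trans across C2-C3. Two new bonds form: C9-C2 joins the methylene end to the methoxy-bearing carbon, and O7-C3 joins the oxygen to the methyl-bearing carbon. C9-N1 drops to a single bond, and C2-C3 drops to a single bond. The product has no formal charges on N1 and O7, and those two atoms, with C9, C2 and C3, make up a five-membered ring. C2 and C3 are drawn there as stereocentres. A barrier is counted from the separated molecules; no structure was relaxed in a solvent model: each such model acts on the gas-phase geometries as they are; the level is B3LYP-D3(BJ)/def2-SVP throughout, and the kind of energy is electronic. This step's barrier stands at 10.7 kcal/mol in the gas phase and at 14.4 kcal/mol in a conductor-like polarizable continuum model of acetonitrile, and the shift is +3.7 kcal/mol. Looking at all 489 counted steps of this class, the shifts centre on a median of +3.0 kcal/mol, with eight of ten inside +1.6 kcal/mol to +4.4 kcal/mol; this step belongs to those counted and lies within that span. With a further step of the class in view, to get the barrier in the conductor-like model of acetonitrile, add 3.0 kcal/mol to the one in the gas phase, plus or minus 1.4 kcal/mol, the farthest that the span runs from its median; the margin is as wide as the shift scatters in the class and says nothing of a model's accuracy. This step's barrier by the rule is 10.7 kcal/mol plus 3.0 kcal/mol, which is 13.7 kcal/mol, and the calculation in the conductor-like model of acetonitrile has 14.4 kcal/mol; the two lie 0.7 kcal/mol apart, inside the margin; had nothing been added, 3.7 kcal/mol would lie between the two.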